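Notes to self on the lactam fragmentation `C[C:4]1(C)[NH:2][C:8](=O)[C@@H:6]1O>>C[C:4](C)=[CH:6]O.O=[C:8]=[NH:2]`. Start with what is drawn. The reactant `C[C:4]1(C)[NH:2][C:8](=O)[C@@H:6]1O` is a ring of four atoms: N2, C4, C6 and C8. C4 carries two methyl groups and is bonded to N2. C6 carries the hydroxyl group and sits between C4 and C8. C8 is the carbonyl carbon, bonded to N2 on its other side. N2 keeps its hydrogen throughout.

The products are the enol `C[C:4](C)=[CH:6]O` and `[NH:2]=[C:8]=O`. To get there, C4-N2 breaks and C6-C8 breaks. C4-C6 rises to a double bond, and N2-C8 rises to a double bond. Nothing new forms between the two fragments. The reacting atoms at the saddle point make up a ring of four atoms.

Now what one would expect from the structures alone. The forecaster reasoned that the two breaking bonds differ in character. It reasoned that stretching C4-N2 should be the easier cleavage, since positive charge on C4 would be supported by the two methyl groups, while negative charge on N2 would spread onto the carbonyl oxygen next door. The forecaster thought that C6-C8 would only give way once the nitrogen had begun to separate and C8 could turn toward the linear cumulene. From this it expected C4-N2 to change ahead of C6-C8, and it expected a path with one saddle point running in two stages. The forecaster assumed that the strong sigma bonds given up would not be paid back by the new pi bonds, so the transition state should be late. The forecaster judged that the methyl and hydroxyl groups would help the barrier only slightly.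

On to the calculation. Conventions, once: the level is B3LYP-D3(BJ)/def2-SVP in the gas phase and the energies are given in electronic energy, unless something else is named; a barrier is counted from the minimum at the reactant end of the path; bond orders are Wiberg bond orders in the IAO basis.

Walk the path from the reactant end and watch the two ring bonds on the climb: at 25% of the stretch of the path in which the bonds change the electronic energy at B3LYP-D3(BJ)/def2-SVP in the gas phase is 37.8 kcal/mol above the minimum at the reactant end of the path, with C6-C8 at 1.55 Å (bond order 0.87), C4-N2 at 2.03 Å (0.61).

Where is the top? The transition state lies at 50% of the stretch of the path in which the bonds change. For its position, the blind forecast that the transition state would be late does not hold: judged by how far the bond changes have come, the transition state is central. The height of the saddle point comes out as a barrier of 45.2 kcal/mol in electronic energy above the minimum at the reactant end of the path at B3LYP-D3(BJ)/def2-SVP in the gas phase. A single-point check on the same geometry gives a barrier of 47.5 kcal/mol in electronic energy above the minimum at the reactant end of the path at ωB97M-V/def2-TZVP//B3LYP-D3(BJ)/def2-SVP in the gas phase. Regarding the height: the blind forecast of 41.0 kcal/mol for the barrier in electronic energy above the minimum at the reactant end of the path at B3LYP-D3(BJ)/def2-SVP in the gas phase lies 4.2 kcal/mol under the calculated value.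

Do the two bonds go as a pair or one by one? C4-N2 reaches half of its change at 36% of the stretch of the path in which the bonds change. Its partner across the ring is next: C6-C8 reaches half of its change at 68% of that stretch. The sequence: the blind forecast that C4-N2 would change before C6-C8 along the path holds: along the path C6-C8 lags behind C4-N2. The forecast that the path would run in two stages does not hold: the path runs in one stage.

Finally, look at the same two distances at the product end of the stretch, where the fragments are about to part: at 99% of the stretch of the path in which the bonds change the electronic energy at B3LYP-D3(BJ)/def2-SVP in the gas phase is 23.0 kcal/mol above the minimum at the reactant end of the path, with C6-C8 at 2.33 Å (bond order 0.09), C4-N2 at 2.74 Å (0.01).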